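`C[C:5](=O)[C@@:6]1(C)[CH:2]=[CH:8][C:1](C)=[CH:7]1>>C[C:5](=O)[C@@H:2]1[C:6](C)=[CH:7][C:1](C)=[CH:8]1`

`C[C:5](=O)[C@:6]1(C)[CH:2]=[CH:8][C:1](c2ccc(Cl)cc2)=[CH:7]1>>C[C:5](=O)[C@H:2]1[C:6](C)=[CH:7][C:1](c2ccc(Cl)cc2)=[CH:8]1`

The two reactions shown share their class: either one, taken from left to right as drawn, is a [1,5]-sigmatropic shift of an acyl group around a cyclopentadiene ring.

Same in the methyl member and the 4-chlorophenyl member: a cyclopentadiene ring, an acetyl group attached through its carbonyl carbon C5, and a methyl group on ring atom C6. Left-hand side, in both members: C6 is the saturated ring carbon, carrying C5 and that methyl group, with no hydrogen on it. Right-hand side, in both members: the saturated ring carbon is C2, carrying C5 and a hydrogen. So the acetyl group stands on C6 on the left and on its ring neighbour C2 on the right.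

Bond changes, the same for both members: C5-C2 forms and C5-C6 breaks. Inside the ring, C6-C7 rises to a double bond and C8-C1 rises to a double bond, while C2-C8 drops to a single bond and C1-C7 drops to a single bond.

The one group that differs stands on C1, on both sides: a methyl group in the methyl member, a 4-chlorophenyl group in the 4-chlorophenyl member. C1 is an end of two of those ring bonds, so the group sits directly on an atom of the ring's double-bond exchange. Seen from the acetyl group's two bonds, it is further off: C1 is next to neither C2 nor C6, with C8 standing between C1 and C2, and C7 between C1 and C6.

Which member has the lower, that is the more negative, reaction energy is said only for differences above 1.0 kcal/mol; gas phase and electronic energy are common to the four reaction energies; the same structures, those optimised at B3LYP-D3(BJ)/def2-SVP, are used at both levels; right-hand side less left-hand side, taken between the reactant and the product, each at its lowest located minimum: that is either member's reaction energy.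

At M06-2X/def2-TZVP the methyl member shows a reaction energy of -0.7 kcal/mol, the 4-chlorophenyl member one of -2.6 kcal/mol: the 4-chlorophenyl member is lower in reaction energy by 1.9 kcal/mol.

At ωB97M-V/def2-TZVP, -0.7 kcal/mol is computed as the reaction energy of the methyl member, -2.4 kcal/mol as that of the 4-chlorophenyl member; the difference comes to 1.7 kcal/mol, and the lower value belongs to the 4-chlorophenyl member.

Run the 4-chlorophenyl member's reaction forwards and the methyl member's backwards, on paper: the energy of that exchange is the 4-chlorophenyl member's reaction energy less the methyl member's.

The methyl member's reaction energy shifts by 0.0 kcal/mol between M06-2X/def2-TZVP and ωB97M-V/def2-TZVP; the 4-chlorophenyl member's shifts by +0.2 kcal/mol; with its sign, the difference is -1.9 kcal/mol before and -1.7 kcal/mol after the change, 0.2 kcal/mol apart.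

For 155 pairs from 129 reactions of the class, the median sizes are 0.2 kcal/mol for the shift of a reaction energy and 0.1 kcal/mol for the change of a difference; in eight pairs out of ten the change stays at 0.3 kcal/mol or less; ranking is possible at M06-2X/def2-TZVP for 61 pairs: at ωB97M-V/def2-TZVP the ranking comes out the same in 58, opposite in none, too close to call in 3; that count includes this pair.

If a further pair from the class is to be judged, take the difference at ωB97M-V/def2-TZVP to be its value at M06-2X/def2-TZVP: within 0.3 kcal/mol of that value eight times out of ten; the ranking is kept in 58 of 61 ranked pairs; single reaction energies are shifted at least twice as much, 0.2 kcal/mol against 0.1 kcal/mol in the median; the 0.3 kcal/mol reflects how the differences scatter, not how accurate either level is.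

Carried over unchanged, this pair's difference would be off by 0.2 kcal/mol, within the 0.3 kcal/mol allowed; at M06-2X/def2-TZVP as at ωB97M-V/def2-TZVP, the lower reaction energy belongs to the 4-chlorophenyl member.

How often such an estimate holds was counted on some computed cases of the class; for further cases it may hold less often.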